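Student: When someone quotes the barrier for this elimination, which number do they mean?

Let us begin with the molecules themselves, `[SH-:3]` and `C[CH:7]([CH3:9])[Br:6]`. The anion carries its formal negative charge on S3. In the bromide, C7 holds Br6, one hydrogen and two methyl groups, and one of those methyl carbons is C9, which bears H9. The whole change reads `[SH-:3].C[C@H:7]([CH3:9])[Br:6]>>[SH2:3].C[CH:7]=[CH2:9].[Br-:6]`. S3-H9 forms while H9-C9 breaks, and C7-Br6 breaks to set bromide free. C9-C7 rises to a double bond, which gives propene. The transition state found for this step has the anti shape.

That is one saddle point. How high does it stand, and above what? An energy needs a convention, and here the level is ωB97M-V/def2-TZVP//B3LYP-D3(BJ)/ma-def2-SVP (no p functions on hydrogen) in a conductor-like polarizable continuum model of acetonitrile and the energies are given in electronic energy, unless something else is named; a barrier is counted from the separated molecules; the geometries were optimised in that medium too. With that fixed, the calculation yields a 21.4 kcal/mol barrier in electronic energy above the separated molecules at ωB97M-V/def2-TZVP//B3LYP-D3(BJ)/ma-def2-SVP (no p functions on hydrogen) in a conductor-like polarizable continuum model of acetonitrile.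

Now the starting point of the count. From where else can the climb be counted when two partners meet? The same saddle point stands as a 23.4 kcal/mol barrier in electronic energy above the complex of the two partners at ωB97M-V/def2-TZVP//B3LYP-D3(BJ)/ma-def2-SVP (no p functions on hydrogen) in a conductor-like polarizable continuum model of acetonitrile. How far apart do the two starting points lie? At the level of the geometry itself, counted from the complex of the two partners the barrier in electronic energy at B3LYP-D3(BJ)/ma-def2-SVP (no p functions on hydrogen) in a conductor-like polarizable continuum model of acetonitrile is 1.7 kcal/mol higher than counted from the separated molecules. One caution: in a basis of this size each partner borrows the other's basis functions once the two are close, which lowers the complex and the transition state by a few kcal/mol against the separated molecules (basis-set superposition).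

Next, the level of theory. What do other functionals make of the very same structures? Side by side, with the saddle point and the minima on both sides kept as optimised at B3LYP-D3(BJ)/ma-def2-SVP (no p functions on hydrogen), the barrier in electronic energy above the separated molecules in a conductor-like polarizable continuum model of acetonitrile comes to 15.8 kcal/mol at B3LYP-D3(BJ)/ma-def2-SVP (no p functions on hydrogen), 20.8 kcal/mol at M06-2X/def2-TZVP, 16.9 kcal/mol at PBE0-D3(BJ)/def2-TZVP, 20.3 kcal/mol at ωB97X-D/def2-TZVP and 21.4 kcal/mol at ωB97M-V/def2-TZVP. All of these numbers describe one and the same saddle point.

Finally the medium, again on unchanged geometries. What does the surrounding continuum do to the count? For dichloromethane, going from the gas phase to a conductor-like polarizable continuum model of dichloromethane at B3LYP-D3(BJ)/ma-def2-SVP (no p functions on hydrogen), both on the geometries optimised in a conductor-like polarizable continuum model of acetonitrile, in electronic energy, raises the barrier, counted from the separated molecules, by 15.3 kcal/mol. For acetonitrile, going from the gas phase to a conductor-like polarizable continuum model of acetonitrile at B3LYP-D3(BJ)/ma-def2-SVP (no p functions on hydrogen), both on the geometries optimised in a conductor-like polarizable continuum model of acetonitrile, in electronic energy, raises the barrier, counted from the separated molecules, by 16.7 kcal/mol. For the third medium, going from the gas phase to a conductor-like polarizable continuum model of water at B3LYP-D3(BJ)/ma-def2-SVP (no p functions on hydrogen), both on the geometries optimised in a conductor-like polarizable continuum model of acetonitrile, in electronic energy, raises the barrier, counted from the separated molecules, by 16.9 kcal/mol.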